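Look at this drawing with me: `N#C[C@@H:6]1[C:9](=O)[CH:5]=[C:2]1Br>>N#C/[CH:6]=[C:2](\Br)[CH:5]=[C:9]=O`. The forecaster thought at once that the four-membered ring would come open at C9-C6, the single bond between the carbonyl carbon and the saturated carbon that bears the cyano group.

Read the left side for yourself. The ring holds C9, C5, C2 and C6. C9 carries the oxygen, C2 carries the bromine, and C6 carries the cyano group and a hydrogen. Now read the right side. The ring is gone and you have an open chain: C9-C6 breaks, C9-C5 rises to a double bond, C2-C6 rises to a double bond and C5-C2 drops to a single bond.

As drawn, from left to right, this step is an electrocyclic ring opening of a cyclobutenone to a vinylketene.

What could a person with only this drawing say about the barrier? The forecaster reasoned that the opening would release the tension of the four-membered ring by the transition state. It thought that this release would keep the barrier in check. What about the substituents? The forecaster argued that charge or radical character developing at C6 would spread into the cyano group. It reasoned that the same group would end up conjugated with the new double bond, and that both the transition state and the product would benefit. The forecaster judged that the bromine on C2 would have only a small effect. It also regarded the ketene end as a high-energy group. The forecaster concluded that the transition state should be central, roughly midway between the two ends of the path. From all this the forecaster inferred one value for the barrier and one value for the length of the breaking bond at the transition state.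

Now, what does the calculation say? Begin with the bond that opens. The optimised structures have C9-C6 at 1.60 Å at the reactant end of the path and C9-C6 at 2.13 Å at the transition state. The forecast of 2.12 Å for C9-C6 is 0.01 Å shorter than the calculated value and counts as a hit.

How high is the climb? Before any energy, you need the terms of the comparison: the level is ωB97M-V/def2-TZVP//B3LYP-D3(BJ)/def2-SVP in the gas phase and the energies are given in enthalpy, unless something else is named; a barrier is counted from the minimum at the reactant end of the path. The ring opening comes out with a reaction energy of -5.2 kcal/mol in enthalpy between the minima at the two ends of the path at ωB97M-V/def2-TZVP//B3LYP-D3(BJ)/def2-SVP in the gas phase. For the climb itself, the calculation gives a 19.0 kcal/mol barrier in enthalpy above the minimum at the reactant end of the path at ωB97M-V/def2-TZVP//B3LYP-D3(BJ)/def2-SVP in the gas phase. The blind forecast of 26.0 kcal/mol for the barrier in enthalpy above the minimum at the reactant end of the path at ωB97M-V/def2-TZVP//B3LYP-D3(BJ)/def2-SVP in the gas phase lies 7.0 kcal/mol over the calculated value.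

What does the route look like between the two ends? The path runs in one stage.

That leaves the look of the transition state. The bond orders are of Wiberg's kind, in the IAO basis and the charges are IAO charges, at B3LYP-D3(BJ)/def2-SVP. The breaking bond and its neighbour on the carbonyl carbon come as C9-C6 with a bond order of 0.38 at the transition state and C9-C5 with a bond order of 1.28. On the other side of the ring you find C2-C6 with a bond order of 1.21 and C5-C2 with a bond order of 1.47. How far has the breaking bond come? C9-C6 stands at 58% of its change in bond order. The blind forecast that the transition state would be central holds: this is a central transition state.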